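`C[C@H:4](Br)[C:7](=[O:6])[CH:1]=[N+:3]=[N-:9]>>C[C@H:4](Br)[CH:1]=[C:7]=[O:6].[N:3]#[N:9]`

`C[C@@H:4](C1OCCO1)[C:7](=O)[CH:1]=[N+:3]=[N-:9]>>C[C@@H:4](C1OCCO1)[CH:1]=[C:7]=O.[N:3]#[N:9]`

The two reactions shown share their class: either one, taken from left to right as drawn, is a Wolff rearrangement.

Both reactions have the same core. On the left-hand side stands one molecule, a diazo ketone: the carbonyl carbon C7 is joined on one side to the diazo carbon C1, which carries N3 and N9, and on the other to C4, which carries a methyl group and one other group. On the right-hand side stand two molecules, a ketene and dinitrogen, the latter made up of N3 and N9. In the ketene, C1 is the carbon that carries C4, and C7 is the carbon that carries the oxygen.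

The bond changes are the same for both reactions. C4-C1 is the new bond. C4-C7 and C1-N3 are gone. C7-C1 is drawn single on the left-hand side and double on the right-hand side, and N3-N9 is drawn double on the left-hand side and triple on the right-hand side.

The one group that is changed is the other group on C4. The bromo member has a bromine atom there. The 1,3-dioxolan-2-yl member has a five-membered ring, attached through the carbon between its two oxygens. On both sides of each reaction, this group sits directly on C4, an atom whose bonds change.

Neither the kind of energy nor the level changes: each number is an electronic reaction energy at B3LYP-D3(BJ)/def2-SVP; lower means more negative or less positive, and a lower member is named only where the two differ by more than 1.0 kcal/mol; one definition serves both members: right-hand side less left-hand side, taken between the separate, relaxed molecules of the two sides; in the solvent model no structure is relaxed again: reactants and products stand as optimised in the gas phase.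

In the gas phase the bromo member shows a reaction energy of -23.4 kcal/mol, the 1,3-dioxolan-2-yl member one of -23.1 kcal/mol; with a difference of 0.3 kcal/mol no lower member is named.

In a conductor-like polarizable continuum model of acetonitrile, -22.0 kcal/mol is computed as the reaction energy of the bromo member, -20.6 kcal/mol as that of the 1,3-dioxolan-2-yl member: the bromo member is lower in reaction energy by 1.4 kcal/mol.

On paper, the 1,3-dioxolan-2-yl member's reaction forwards and the bromo member's backwards add up to an exchange, whose energy is the 1,3-dioxolan-2-yl member's reaction energy less the bromo member's.

The shifts from the gas phase to the conductor-like model of acetonitrile are +1.4 kcal/mol (the bromo member) and +2.5 kcal/mol (the 1,3-dioxolan-2-yl member); the difference was +0.3 kcal/mol and becomes +1.4 kcal/mol: a change of 1.1 kcal/mol.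

For this class the count runs over 135 pairs, which draw on 108 reactions: the median shift of a reaction energy is 2.5 kcal/mol in size, the median change of a difference 0.6 kcal/mol; eight in ten differences change by 1.0 kcal/mol or less; a lower member can be named in the gas phase in 63 pairs: in the conductor-like model of acetonitrile the same member is lower in 50, the other in none, and the call is too close in 13; this pair is one of the pairs counted for the class.

For a pair of the class that was not counted, take the difference as it stands in the gas phase and use that value in the conductor-like model of acetonitrile: eight pairs out of ten stay within 1.0 kcal/mol; the ranking is kept in 50 of 63 ranked pairs; one reaction energy alone shifts by 2.5 kcal/mol in the median, at least double the 0.6 kcal/mol of a difference; agreement between the two settings is counted; the accuracy of the continuum model is a separate matter.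

Carried over unchanged, this pair's difference would be off by 1.1 kcal/mol, outside the 1.0 kcal/mol allowed; no ranking can be given in the gas phase; in the conductor-like model of acetonitrile the bromo member is the lower.

How often such an estimate holds was counted on some computed cases of the class; for further cases it may hold less often.

On the same geometries the more reliable ωB97M-V/def2-TZVP gives gas-phase reaction energies of -34.3 kcal/mol for the bromo member and -35.0 kcal/mol for the 1,3-dioxolan-2-yl member. In acetonitrile, by the same solvent shifts as above, they become -32.9 kcal/mol for the bromo member and -32.5 kcal/mol for the 1,3-dioxolan-2-yl member, so there the two reaction energies are too close to rank.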